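Bonds first. On the board stands `Cc1cc(C=O)c[c:9]([N:3]=[N+:1]=[N-:8])[n:5]1>>Cc1cc(C=O)c[c:9]2[n:3][n:1][n:8][n:5]12`, and the one bond we have to make is N5-N8; as drawn, none breaks.

Let us read the left side slowly. C9 carries the azide group, the chain N3, N1, N8, with N3 joined to C9 and N8 at the open end of the chain. N5 is the ring nitrogen right beside C9. N1 carries a formal positive charge and N8 a formal negative one. The ring has six atoms, with a methyl group on the other neighbour of N5 and a formyl group two ring atoms along from C9.

Now the right side. Both sides hold the same atoms, and the methyl and formyl groups stay on the same ring carbons. The formal charges are gone, and a five-membered ring now shares an edge with the six-membered ring. That new ring runs through C9, N3, N1, N8 and N5. So the two ends of the chain, as drawn, are tied into a ring through the nitrogen next door.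

As drawn, from left to right, this step is an azide-tetrazole ring closure.

Two conventions go up beside the drawing, so that we all read the numbers alike. Here the level is B3LYP-D3(BJ)/def2-SVP in the gas phase, energies are told in electronic energy and a barrier is measured from the minimum at the reactant end of the path, save where something else is named. The bond orders are of Wiberg's kind, in the IAO basis. The path runs in one stage.

Now we walk along that path from the azide end, and we keep our eyes on N8 and N5. The point at 25% of the stretch of the path in which the bonds change has an electronic energy at B3LYP-D3(BJ)/def2-SVP in the gas phase of 18.2 kcal/mol above the minimum at the reactant end of the path, with 2.22 Å for N5-N8 (bond order 0.23).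

Where does the transition state lie? The transition state lies at 46% of the stretch of the path in which the bonds change.

How high is that saddle point? The calculation gives a barrier of 19.8 kcal/mol at B3LYP-D3(BJ)/def2-SVP in the gas phase, in electronic energy, above the minimum at the reactant end of the path. Right beside it stands a barrier of 19.6 kcal/mol at ωB97M-V/def2-TZVP//B3LYP-D3(BJ)/def2-SVP in the gas phase, in electronic energy, above the minimum at the reactant end of the path.

How far has N5-N8 come at the saddle point? Early or late is judged here by the bond order: the forming bond has come 35% of its way at the transition state (early under 40%, late over 60%), which makes it early; the place on the way, in per cent of the stretch, is a second measure.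

Where along the stretch does N5-N8 reach the midpoint of its change? N5-N8 reaches half of its change at 60% of the stretch of the path in which the bonds change.

On the descent, N5-N8 is once again the bond for us to read. The point at 77% of the stretch of the path in which the bonds change has an electronic energy at B3LYP-D3(BJ)/def2-SVP in the gas phase of 13.6 kcal/mol above the minimum at the reactant end of the path, with 1.66 Å for N5-N8 (bond order 0.85).

At 77% of that stretch the path is not yet at its end: the energy there lies 15.3 kcal/mol above the minimum at the product end of the path. The whole step comes out with a reaction energy of -1.7 kcal/mol at B3LYP-D3(BJ)/def2-SVP in the gas phase, in electronic energy, between the minima at the two ends of the path.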